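The bonds that form and break come first, in the step drawn here: `[Pd:1]([Br:5])(<-[C:2]1N(C(C)C)C=CN1C(C)C)[CH2:3][CH2:6]c1ccc(/C=C(/C(NC2CC2)=O)C#N)s1>>[PdH:1]<-1(<-[CH:6](c2sc(/C=C(/C(NC3CC3)=O)C#N)cc2)=[CH2:3]1)(<-[C:2]1N(C=CN1C(C)C)C(C)C)[Br:5]`. By the drawing, Pd1-H6 forms, and C6-H6 breaks; C6 joins Pd1 as part of the bound alkene. The step is the loss of a beta hydrogen from a palladium alkyl to the metal. At the start Pd1 holds a diisopropyl imidazolylidene carbene and bromide. The alkyl on the metal runs from C3 to C6, and C6 also carries a thiophene ring. The far side of that ring bears an alkene with a nitrile and a cyclopropyl amide on its outer carbon, all of them outside the labelled bonds. The coordinates and energies were produced by a neural network potential, OrbMol v2. How should the end drawing be read? Arrows mark atoms through which ligands lend electrons to the metal, and arrows from neighbouring carbons stand together for one side-on hold. There, C3 and C6 together hold the metal, alongside H6, Br5 and the carbene carbon C2.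

The drawing leaves open how the hydrogen sits at the outset. Is H6 already in touch with the metal before it moves? At the start H6 and C6 are held by Pd1 in an agostic contact, which the drawing does not show. Which groups face each other across the metal, and were other arrangements computed? At the start C3 stands across Pd1 from C2, at the end the former H6 from Br5; rearranged forms were left out.

How far has the hydrogen travelled by the saddle point? C6-H6 runs from 1.22 Å before the step to 1.62 Å at the saddle. How soon does the new bond take its final form? Pd1-H6 is 1.57 Å at the transition state and 1.53 Å after the step. What happens to the carbons it leaves behind? Pd1-C6 passes from 2.29 Å before the step to 2.22 Å in the transition structure. Pd1-C3 is 2.10 Å at the saddle, against 2.01 Å before the step and 2.26 Å after the step. Does the alkene take shape along the way? C3-C6 is 1.48 Å before the step, 1.41 Å in the transition structure and 1.36 Å after the step. What do the remaining ligands do meanwhile? Pd1-C2 goes from 2.11 Å through 2.07 Å at the saddle to 2.01 Å. Pd1-Br5 comes to 2.51 Å at the saddle point, against 2.45 Å before the step and 2.56 Å after the step. At the saddle point the angle C3-Pd1-Br5 comes to 92°; it is 93° before the step and 89° after the step.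

Which level stands behind the energies? OrbMol v2 imitates ωB97M-V/def2-TZVPD; a small network taught at this level on similar steps corrected its electronic energies. Zero-point energy is not part of the electronic energies, while a hydrogen moves in this step. The zero is the starting minimum, in gas-phase electronic energy. On the way to the saddle point the hydrogen crosses a 1.6 kcal/mol barrier. A single starting conformer stands behind the barrier. Where does the path end? The second minimum sits 9.6 kcal/mol below the first. How much weight can the barrier carry? One barrier of the step, forward or back, is near the error of the method. This is one step of the cycle, from a complex treated as formed.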